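Start with what is drawn. The diene `[CH2:7]=[CH:4][C:2](=[CH2:1])CCC` has a propyl group on its inner carbon C2, next to the methylene end C1, and its other arm runs through C4 to the methylene end C7. The formyl member pairs this diene with the dienophile `C=CC=O`, and the nitro member pairs it with the dienophile `C=C[N+](=O)[O-]`. The formyl reaction is drawn as `CCC[C:2]([CH:4]=[CH2:7])=[CH2:1].O=C[CH:5]=[CH2:8]>>CCC[C:2]1=[CH:4][CH2:7][C@H:5](C=O)[CH2:8][CH2:1]1`, and the nitro reaction as `CCC[C:2]([CH:4]=[CH2:7])=[CH2:1].O=[N+]([O-])[CH:5]=[CH2:8]>>CCC[C:2]1=[CH:4][CH2:7][C@@H:5]([N+](=O)[O-])[CH2:8][CH2:1]1`. Both dienophiles have the same two-carbon unit, C5 and C8, and the one thing changed is the group on C5. That carbon gains a bond in the reaction: C7-C5 and C1-C8 form, and a ring of six atoms closes. On the diene side, C2-C1 and C7-C4 drop to single bonds and C4-C2 rises to a double bond, while C5-C8 drops to a single bond. The changed group therefore sits directly on an atom that gains a bond.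

From these structures the forecaster reasoned that the nitro group would pull on the double bond much harder than the formyl group. It reasoned that the empty orbital of the double bond would sit lower with nitro on C5, and that the orbital gap to the diene would be smaller. The formyl group should conjugate well, but its pull was thought to be weaker. The forecaster expected the nitro member to have the lower barrier, by the margin one would expect between a strong acceptor and a moderate one.

The level is ωB97M-V/def2-TZVP//B3LYP-D3(BJ)/def2-SVP in the gas phase, the energies are given in electronic energy and a barrier is counted from the separated molecules, unless something else is named. The blind forecast that the nitro member would have the lower barrier holds: the barrier in electronic energy above the separated molecules at ωB97M-V/def2-TZVP//B3LYP-D3(BJ)/def2-SVP in the gas phase for the nitro member, 14.7 kcal/mol, is lower than that for the formyl member, 16.9 kcal/mol. As for the size of the gap, the blind forecast of 3.0 kcal/mol for the gap by which the nitro member would lie below the other, both barriers taken in electronic energy above the separated molecules at ωB97M-V/def2-TZVP//B3LYP-D3(BJ)/def2-SVP in the gas phase, came out 0.8 kcal/mol too large, which counts as a hit. Between the two members, the barrier in electronic energy above the separated molecules at ωB97M-V/def2-TZVP//B3LYP-D3(BJ)/def2-SVP in the gas phase of the nitro member lies 2.2 kcal/mol below that of the formyl member.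

Now the two transition states. In each, the reacting atoms form a ring of six atoms. The formyl one is exo and s-cis, and the nitro one is exo. The bond orders are of Wiberg's kind, in the IAO basis and the charges are IAO charges, at B3LYP-D3(BJ)/def2-SVP.

The changed group stands on C5. The next bond to ask about is C7-C5. C7-C5 at the transition state of the formyl member, 2.59 Å, is longer than that bond at the transition state of the nitro member, 2.48 Å. The other new bond, C1-C8, closes at the unsubstituted end of the dienophile. The two members are about the same in the C1-C8 distance, the charge on C7, the charge on C1 and the charge on C8, all at the transition state. Each member can then be read by itself. C7-C5 at the transition state of the formyl member, 2.59 Å, is longer than C1-C8, 2.06 Å, and C1-C8 at the transition state of the nitro member, 2.09 Å, is shorter than C7-C5, 2.48 Å. At the transition state of the formyl member, C7-C5 is less advanced than C1-C8, and at the transition state of the nitro member, C7-C5 is less advanced than C1-C8. The transition state is early in both members.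

Back on the carbon that bears the changed group, the charge on C5 at the transition state of the nitro member, -0.13 e, is more positive than that at the transition state of the formyl member, -0.21 e. The step ends in the ring product, and the reaction energy in electronic energy between the separate, relaxed molecules of the two sides at ωB97M-V/def2-TZVP//B3LYP-D3(BJ)/def2-SVP in the gas phase for the nitro member, -52.3 kcal/mol, is lower than that for the formyl member, -46.0 kcal/mol. For a second look at the two barriers, the barrier in electronic energy above the separated molecules at B3LYP-D3(BJ)/def2-SVP in the gas phase for the formyl member, 9.6 kcal/mol, is higher than that for the nitro member, 7.4 kcal/mol.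

Does the barrier go along with the C7-C5 distance at the transition state?

In this pair the lower barrier in electronic energy above the separated molecules at ωB97M-V/def2-TZVP//B3LYP-D3(BJ)/def2-SVP in the gas phase goes with the shorter C7-C5 distance at the transition state.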